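Question: for the addition of `[CH3:8][NH:9]O` to `C[C:4](=[O:1])O` that gives `COC(C)(O)NO`, how high is the barrier, how long are the two forming bonds at the saddle point, and where on the path does the saddle point lie?

The forecaster pictured, on first seeing the structures, a methyl group that would have to be passed from nitrogen to oxygen inside a small ring. As drawn, N9 adds to the carbonyl carbon C4, so N9-C4 forms. The methyl carbon C8 leaves N9 for the carbonyl oxygen, so C8-N9 breaks and C8-O1 forms. The reacting atoms C4, O1, C8 and N9 close a ring of four atoms at the transition state. The forecaster reasoned that a methyl transfer bent into such a ring should be costly compared with a linear backside displacement, whatever the quality of nucleophile and leaving group. It thought that the neighbouring groups would help only a little. The forecaster judged the nitrogen a fair nucleophile toward the carbonyl carbon. It reasoned that the carbonyl oxygen of an acid should be a weak nucleophile toward a methyl carbon, and that the acid hydroxyl group would make C4 a poorer electrophile than the carbon of an aldehyde or ketone. On the geometry, the forecaster expected the addition of nitrogen to run further than the methyl transfer at the saddle point, since it thought that nitrogen should attack the carbonyl carbon readily. The nitrogen-carbon contact was therefore expected to be partly closed, and the contact between methyl carbon and oxygen was expected to be still long. The forecaster argued that the balance of bonds made and bonds given up should leave the energy of reaction near zero or mildly positive, and that the saddle point would therefore sit in the middle of the path.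

Now the calculation, beginning with names: partner A is `C[C:4](=[O:1])O`, which bears O1 and C4, and partner B is `[CH3:8][NH:9]O`, which bears C8 and N9. The optimised saddle point has N9-C4 at 1.51 Å at the transition state, against N9-C4 at 1.46 Å at the product end of the path. On that distance, the blind forecast of 1.75 Å for N9-C4 at the transition state was 0.24 Å too long. The migrating methyl carbon is found with C8-O1 at 2.09 Å and C8-N9 at 2.10 Å. The forecast of 2.05 Å for C8-O1 was 0.04 Å too short, which counts as a hit.

How far have the bonds come? For what the next words mean, charges are IAO charges and bond orders are Wiberg bond orders in the IAO basis, at B3LYP-D3(BJ)/def2-SVP. By this count N9-C4 has covered 88% of the way to its product bond order at the transition state, while C8-O1 has covered 42% of the way to its product bond order. For the bond that is given up, C8-N9 has covered 57% of the way to its product bond order, and on average the three forming and breaking bonds stand at 63% of their change in bond order. Concerning the place of the saddle point on the path, the blind forecast that the transition state would be central does not hold: the saddle point is late.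

The height remains. As convention, what follows is electronic energy at ωB97M-V/def2-TZVP on geometries from B3LYP-D3(BJ)/def2-SVP in the gas phase wherever nothing else is named, with each barrier counted from the separated molecules. The climb to the ring of four atoms comes out as a barrier of 71.0 kcal/mol in electronic energy above the separated molecules at ωB97M-V/def2-TZVP//B3LYP-D3(BJ)/def2-SVP in the gas phase. Set against this value, the blind forecast of 49.0 kcal/mol for the barrier in electronic energy above the separated molecules at ωB97M-V/def2-TZVP//B3LYP-D3(BJ)/def2-SVP in the gas phase was 22.0 kcal/mol too low.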